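Bonds to make and break in `O=[C:6]=[CH2:5].CC(C)(C(F)(F)F)[C:4]#[CH:7]>>CC(C)(C(F)(F)F)[C:4]1=[CH:7][C:6](=O)[CH2:5]1`: C5-C4 and C6-C7 are made, C5-C6 goes from double to single, and C7-C4 goes from triple to double. As drawn, from left to right, this step is a [2+2] cycloaddition of a ketene with an alkyne to a cyclobutenone.

Taken strictly, no bond breaks outright here: the atoms of each old multiple bond stay bonded to each other, and the step only takes bond order out of them. No hydrogen changes its carbon either.

Start with the ketene, a chain of three heavy atoms. C5 is its methylene end, bearing two hydrogens and double-bonded to C6. C6 is the middle atom: it bears no hydrogen, and it is double-bonded to C5 on one side and to the oxygen on the other. The oxygen stays on C6 as a doubly bonded oxygen throughout.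

The alkyne is a terminal one. C7 is the end carbon and bears one hydrogen. C4 is the inner carbon; it bears no hydrogen and is bonded to a quaternary carbon carrying two methyl groups and a trifluoromethyl group. Nothing in that substituent changes its bonds.

The pairing as drawn joins the ketene's methylene end C5 to the substituted alkyne carbon C4, and the ketene's oxygen-bearing carbon C6 to the hydrogen-bearing alkyne carbon C7.

New in `CC(C)([C:4]1=[CH:7][C:6](=O)[CH2:5]1)C(F)(F)F` is a ring of four carbons, C4, C7, C6 and C5, with a ketone at C6 and a ring double bond between C4 and C7.

Gas phase, electronic energies, barriers from the separated molecules; the geometries come from B3LYP-D3(BJ)/def2-SVP. From B3LYP/def2-SVP to B3LYP-D3(BJ)/def2-SVP this step's barrier goes from 28.2 kcal/mol to 22.6 kcal/mol: by -5.6 kcal/mol. Of its class 51 steps are computed alike: for them that move has a median of -6.5 kcal/mol, and eight of ten lie between -8.1 kcal/mol and -4.7 kcal/mol: this step lies inside that span. In eight of ten or more of these steps the class's median, added to the barrier at B3LYP/def2-SVP, gave the barrier at B3LYP-D3(BJ)/def2-SVP to within 1.8 kcal/mol: on a next step of the class computed alike allow for that much. On this step itself 28.2 kcal/mol with the median added gives 21.7 kcal/mol, 0.9 kcal/mol from the 22.6 kcal/mol at B3LYP-D3(BJ)/def2-SVP: within that allowance; without the median added the miss is 5.6 kcal/mol; this step is itself among the 51 steps counted.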